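Look at the two structures before anything else. The pentafluorophenyl member runs `C[C:8]1(C)[O:3][CH:5]=[C:9]1c1c(F)c(F)c(F)c(F)c1F>>C[C:8](C)=[C:9](c1c(F)c(F)c(F)c(F)c1F)[CH:5]=[O:3]`, and the propanoyl member runs `CCC(=O)[C:9]1=[CH:5][O:3][C:8]1(C)C>>CCC(=O)[C:9]([CH:5]=[O:3])=[C:8](C)C`. What do you see in both? You see a four-membered ring of O3, C5, C9 and C8, with a double bond between C5 and C9, two methyl groups on C8 and a hydrogen on C5.

What has to happen? O3-C8 breaks and the ring opens. As drawn, O3-C5 rises to a double bond, C9-C8 rises to a double bond, and C5-C9 drops to a single bond.

Now find the one change. It is the group on C9: a pentafluorophenyl ring in one member, a propanoyl group in the other. Where does that group stand relative to the reacting atoms? C9 keeps its three neighbours as drawn, and it is joined directly to C8, one end of the bond that breaks. The group therefore sits next to that bond and on neither of its ends.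

That leaves you with two open questions. How high is the barrier in each member? And what does each transition state look like?

Energies come in here, so take the convention: what follows is electronic energy at ωB97M-V/def2-TZVP on geometries from B3LYP-D3(BJ)/def2-SVP in the gas phase wherever nothing else is named, with each barrier counted from the reactant at its lowest located minimum. For the barrier, going from the propanoyl member to the pentafluorophenyl member raises the barrier in electronic energy above the reactant at its lowest located minimum at ωB97M-V/def2-TZVP//B3LYP-D3(BJ)/def2-SVP in the gas phase by 3.9 kcal/mol, from 23.5 kcal/mol to 27.4 kcal/mol.

Turn now to the two saddle points. Throughout, by bond order is meant the Wiberg bond order in the IAO basis, by charge the IAO charge, at B3LYP-D3(BJ)/def2-SVP. Start with the bond that breaks. How long is O3-C8 in each member, and what charge sits on O3? Side by side, the two members are about the same in the O3-C8 distance and the charge on O3, all at the transition state.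

What about C8 itself, the atom joined to C9? There the calculation has a charge of 0.29 e on C8 at the transition state of the pentafluorophenyl member, beside a charge of 0.31 e on C8 at the transition state of the propanoyl member.

Where on the path does the saddle point lie? In the calculation, the transition state is late in both members.

And where does the step end? Each member finishes as the open-chain product, and the reaction energy in electronic energy between the reactant and the product, each at its lowest located minimum at ωB97M-V/def2-TZVP//B3LYP-D3(BJ)/def2-SVP in the gas phase for the pentafluorophenyl member, -15.6 kcal/mol, is lower than that for the propanoyl member, -12.9 kcal/mol.

One last comparison remains, for you to set beside the two barriers you met above. The barrier in electronic energy above the reactant at its lowest located minimum at B3LYP-D3(BJ)/def2-SVP in the gas phase for the pentafluorophenyl member, 23.9 kcal/mol, is higher than that for the propanoyl member, 19.7 kcal/mol.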